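Let us put the step on the board before anything else: `C[C:1](C)(/[CH:9]=[CH:5]/C1CCCC1)[S:8][C:3]#[N:6]>>C[C:1](C)=[CH:9][C@H:5](C1CCCC1)[N:6]=[C:3]=[S:8]`. The forecaster thought at once of the two methyl groups on C1, and it reasoned that a sulfur-carbon bond at a tertiary centre would be long and weak. The step drawn here, read from left to right, is a [3,3]-sigmatropic rearrangement of an allylic cyanate or thiocyanate to an isocyanate or isothiocyanate.

Let us read the drawing atom by atom, slowly, the way anyone at this board can. On the left, C1 carries two methyl groups and is bonded to S8 and to C9. C9 is doubly bonded to C5, and C5 bears the cyclopentyl ring. S8 is bonded to C3, and C3 is triply bonded to N6. On the right, N6 is bonded to C5, and C3 has a double bond to N6 and a double bond to S8. C1-C9 rises to a double bond, and C9-C5 drops to a single bond. N6-C5 forms and S8-C1 breaks, and at the transition state C1, C9, C5, N6, C3 and S8 make a ring of six atoms.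

Let us go back to the forecaster with that drawing in mind. The forecaster reasoned that stretching S8-C1 toward a partly cationic tertiary carbon would cost little. It expected that bond to be well extended at the transition state. At the other end, the forecaster argued that nitrogen was a small, hard atom and that the linear thiocyanate would have to bend as N6 pivoted toward C5. It expected the N6-C5 contact to stay long, still distant from its final single-bond length. The forecaster judged the step clearly downhill. It reasoned that the isothiocyanate linkage would be the stabler one, and that a trisubstituted alkene would improve on a disubstituted one. The forecaster concluded that a downhill step with both partial bonds still long would have an early transition state. For the barrier, the forecaster reasoned that tertiary substitution at C1 and the gain in alkene substitution would both lower it.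

Now we take the calculation one question at a time: the height of the climb, then the two distances, then how far the bonds have come. Let us fix the terms for the energies: unless the sentence names something else, read every energy as free energy (harmonic, 1 M) at ωB97M-V/def2-TZVP on geometries from B3LYP-D3(BJ)/def2-SVP in the gas phase and every barrier as measured from the reactant at its lowest located minimum. What does the climb from the thiocyanate cost? The calculation gives a 21.1 kcal/mol barrier at ωB97M-V/def2-TZVP//B3LYP-D3(BJ)/def2-SVP in the gas phase, in free energy (harmonic, 1 M), above the reactant at its lowest located minimum. The blind forecast of 24.0 kcal/mol for the barrier in free energy (harmonic, 1 M) above the reactant at its lowest located minimum at ωB97M-V/def2-TZVP//B3LYP-D3(BJ)/def2-SVP in the gas phase was 2.9 kcal/mol too high. And the far side of the step? There we have a reaction energy of -4.6 kcal/mol at ωB97M-V/def2-TZVP//B3LYP-D3(BJ)/def2-SVP in the gas phase, in free energy (harmonic, 1 M), between the reactant and the product, each at its lowest located minimum.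

Now the geometry of the saddle point, starting from the sulfur end. Here we leave an S8-C1 distance of 1.93 Å at the reactant end of the path and come to an S8-C1 distance of 2.79 Å at the transition state. The forecast of 2.60 Å for S8-C1 was 0.19 Å too short. At the nitrogen end we are heading for an N6-C5 distance of 1.45 Å at the product end of the path, and we stand at an N6-C5 distance of 2.26 Å at the transition state. The forecast of 2.20 Å for N6-C5 was 0.06 Å too short, which counts as a hit.

Next come bond orders and charges, and bond orders are Wiberg bond orders in the IAO basis and charges are IAO charges, at B3LYP-D3(BJ)/def2-SVP. The bonds that form and break stand at a bond order of 0.23 for N6-C5 at the transition state and a bond order of 0.21 for S8-C1. Around the cyano carbon we read a bond order of 1.50 for C3-S8 and a bond order of 2.43 for N6-C3. Along the three-carbon chain we read a bond order of 1.49 for C1-C9 and a bond order of 1.42 for C9-C5. On sulfur we compare a charge of 0.18 e on S8 at the reactant end of the path with a charge of -0.10 e on S8 at the transition state. On nitrogen we set a charge of -0.25 e on N6 at the reactant end of the path beside a charge of -0.35 e on N6 at the transition state.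

What moves at the saddle point itself? The structure carries a single imaginary frequency of 187i cm-1. N6-C5 makes up 70% of the stretching of the two forming and breaking bonds in the imaginary mode, and S8-C1 makes up 30% of the stretching of the two forming and breaking bonds in the imaginary mode. Now the sequence along the path. The path has a single stage, and along the path S8-C1 changes before N6-C5. At the transition state, N6-C5 is less advanced than S8-C1. How far has each bond come? N6-C5 stands at 24% of its change in bond order at the transition state, and S8-C1 stands at 76% of its change in bond order. The two forming and breaking bonds have made 50% of their change in bond order on average. The blind forecast that the transition state would be early does not hold: the transition state is central.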